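I start with what is drawn. The reactant is `O/N=C1/CC[C@H]1O`, with labels `O[C@@H]1CC/C1=[N:6]/[OH:4]`. A four-membered carbon ring carries two things. One ring carbon bears a hydroxyl group. Its neighbour in the ring is doubly bonded to N6, outside the ring. N6 is singly bonded to O4, and O4 carries H4. So the reacting atoms are N6, O4 and H4, and the nearest group beside them is the ring hydroxyl, one carbon away from the carbon that holds N6.

Now the product, `O[C@@H]1CC[C+]1[NH:6][O-:4]`. The former H4 sits on N6. O4 is drawn with a negative charge, and the ring carbon next to N6 is drawn with a positive charge. The ring and its hydroxyl group are drawn as they were. Two bonds change. N6-H4 forms. O4-H4 breaks. The hydrogen moves between two atoms that are themselves bonded to each other.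

What would one expect from this alone? The forecaster reasoned that the dipolar product should be markedly less stable than the starting material. It reasoned that the transition state should therefore come late. The forecaster pictured a tight arrangement of O4, H4 and N6 with a severely bent bridge, and it thought that no partner could relay the proton. The forecaster judged that a shift of this kind should carry a very high intrinsic barrier, and it expected the cost of the product to add to that. In the forecaster's view the ring hydroxyl and the small ring would help only a little. The forecaster argued that a hydrogen shared between two bonded atoms should leave O4 and join N6 simultaneously. It expected no intermediate and a single stage through one transition state.

Now I walk the path. I fix my conventions before any number: the level is B3LYP-D3(BJ)/def2-SVP in the gas phase and the energies are given in electronic energy, unless something else is named; a barrier is counted from the minimum at the reactant end of the path. One more convention: by bond order is meant the Wiberg bond order in the IAO basis, by charge the IAO charge.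

I pick a point on the reactant side and look at where H4 stands between its two partners. In the calculation, at 26% of the stretch of the path in which the bonds change the electronic energy at B3LYP-D3(BJ)/def2-SVP in the gas phase is 30.3 kcal/mol above the minimum at the reactant end of the path, with N6-H4 at 1.38 Å (bond order 0.13), O4-H4 at 1.02 Å (0.70).

What do I look at next? The top of the profile, and the same two distances there. Here at 71% of that stretch the energy is 54.4 kcal/mol, with N6-H4 at 1.13 Å (bond order 0.54), O4-H4 at 1.30 Å (0.28). That is the saddle point: the transition state comes at 71% of the stretch of the path in which the bonds change.

On its position, the blind forecast that the transition state would be late holds: judged by how far the bond changes have come, the transition state is late.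

How high is the climb? The path itself yields a barrier in electronic energy above the minimum at the reactant end of the path at B3LYP-D3(BJ)/def2-SVP in the gas phase that comes to 54.4 kcal/mol. A second energy on the same geometries gives a barrier in electronic energy above the minimum at the reactant end of the path at ωB97M-V/def2-TZVP//B3LYP-D3(BJ)/def2-SVP in the gas phase that comes to 56.5 kcal/mol. For the height, the blind forecast of 52.0 kcal/mol for the barrier in electronic energy above the minimum at the reactant end of the path at B3LYP-D3(BJ)/def2-SVP in the gas phase was 2.4 kcal/mol too low.

Next I ask how each bond progresses. For the breaking bond, O4-H4 is half changed at 54% of the stretch of the path in which the bonds change. For the forming bond, N6-H4 is half changed at 60% of that stretch. Concerning the sequence, the blind forecast that the two bonds would change together along the path has the numbers leaning slightly against it: they put O4-H4 ahead of N6-H4, though not by enough on every measure for a firm call.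

One question is left, the shape of the profile. The forecast that the path would run in one stage holds: the path runs in one stage.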